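What does a reader see first in `C=[C:8]1[O:5][C:7](=O)C[N:1]1O`? The forecaster pictured a ring contraction in which a fragment leaves. The drawn structures show a five-membered ring in which N1 carries a hydroxyl group and C8 an exocyclic methylene group. The change asked for is `C=[C:8]1[O:5][C:7](=O)C[N:1]1O>>O=[C:7]1C[N:1]1O.C=[C:8]=[O:5]`. N1-C7 forms, C7-O5 breaks and N1-C8 breaks, which gives `O=C1CN1O` and `C=C=O`.

The forecaster reasoned that both products should be poorer in stability than the starting ring. It reasoned that the energy would therefore climb steeply from reactant to products, and that the transition state should then look like the products. The forecaster expected the new bond from nitrogen to the carbonyl carbon to be somewhere between a mere contact and a full single bond. It expected the carbon-oxygen bond of the ester to be clearly lengthened. The forecaster thought that the hydroxyl group on nitrogen would give no help, while the methylene group on C8 should ease the departure of the fragment. It argued that breaking the ester linkage and closing a small ring in one motion should demand a severe distortion, and it guessed the barrier from that demand.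

What has to be known first is the geometry at the saddle point. The reacting atoms N1, C7, O5 and C8 form a ring of four there. How close has nitrogen come to the carbonyl carbon? The optimised structure has N1-C7 at 1.57 Å at the transition state, against N1-C7 at 1.36 Å at the product end of the path. On this distance, the blind forecast of 1.70 Å for N1-C7 at the transition state came out 0.13 Å too long, which counts as a hit.

And the ester bond, how long is it at that point? It starts as C7-O5 at 1.37 Å at the reactant end of the path, and the saddle point shows C7-O5 at 2.36 Å at the transition state. The forecast of 1.90 Å for C7-O5 came out 0.46 Å too short. The third bond of the set stands as N1-C8 at 1.54 Å.

Lengths alone do not tell how much bonding is left. A word on the measures: by bond order is meant the Wiberg bond order in the IAO basis, by charge the IAO charge, at B3LYP-D3(BJ)/def2-SVP. In the calculation C7-O5 has covered 89% of the way to its product bond order at the transition state, and N1-C7 has covered 63% of the way to its product bond order. For the remaining bond, N1-C8 has covered 29% of the way to its product bond order. Which motion carries the molecule over the top? The saddle point has a single imaginary frequency of 198i cm-1, and C7-O5 makes up 79% of the stretching of the three forming and breaking bonds in the imaginary mode. Across the set, on average the three forming and breaking bonds stand at 60% of their change in bond order at the transition state. As to where the saddle point lies on the path, the blind forecast that the transition state would be late holds: the saddle point is late.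

What remains is the height of the climb. For what comes next, energies are given in electronic energy at ωB97M-V/def2-TZVP//B3LYP-D3(BJ)/def2-SVP in the gas phase, unless something else is named, and a barrier is counted from the minimum at the reactant end of the path. The two ends of the path are separated by a 53.4 kcal/mol reaction energy in electronic energy between the minima at the two ends of the path at ωB97M-V/def2-TZVP//B3LYP-D3(BJ)/def2-SVP in the gas phase. The calculation finds a 71.8 kcal/mol barrier in electronic energy above the minimum at the reactant end of the path at ωB97M-V/def2-TZVP//B3LYP-D3(BJ)/def2-SVP in the gas phase. Concerning that height, the blind forecast of 48.0 kcal/mol for the barrier in electronic energy above the minimum at the reactant end of the path at ωB97M-V/def2-TZVP//B3LYP-D3(BJ)/def2-SVP in the gas phase came out 23.8 kcal/mol too low.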